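Two reactions to keep straight:

`COC(=O)[N-:3][N+:4](C)=[CH2:7].N#CC[C:2]#[CH:9]>>COC(=O)[N:3]1[N:4](C)[CH2:7][C:2](CC#N)=[CH:9]1`

`COC(=O)[N-:3][N+:4](C)=[CH2:7].c1cc([C:2]#[CH:9])ccn1>>COC(=O)[N:3]1[N:4](C)[CH2:7][C:2](c2ccncc2)=[CH:9]1`

One class holds both reactions shown: taken from left to right as drawn, either one is a 1,3-dipolar cycloaddition of an azomethine imine to an alkyne.

One change separates the two: the group on C2, a cyanomethyl group in the cyanomethyl member and a 4-pyridyl group in the 4-pyridyl member. Left-hand side, both members: two molecules. One is the azomethine imine, where N3 carries a methoxycarbonyl group and a formal negative charge, N4 carries a methyl group and a formal positive charge, and C7 is a methylene end double-bonded to N4. The other is a terminal alkyne, C2 triple-bonded to C9, with the hydrogen on C9. Right-hand side: one molecule, a five-membered ring running N3, N4, C7, C2, C9 and back to N3, with no formal charges. Two bonds form: C7-C2 and N3-C9. Nothing is lost outright. C7-N4 drops to a single bond, and C2-C9, triple on the left, is a double bond on the right. Now the group: it sits directly on C2, an atom whose bonds change, on both sides. On the left C2 is the inner alkyne carbon; on the right it is a ring carbon with C7 and C9 as ring neighbours. In the cyanomethyl member a methylene carbon stands between C2 and the cyano group. In the 4-pyridyl member C2 is bonded straight to a pyridine ring carbon, the one opposite the ring nitrogen.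

Which member has the lower, that is the more negative, reaction energy is said only for differences above 1.0 kcal/mol; one definition serves both members: right-hand side less left-hand side, taken between the separate, relaxed molecules of the two sides; neither kind of energy has structures of its own: structures and harmonic frequencies are those of B3LYP-D3(BJ)/def2-SVP; only the kind of energy changes; level and medium stay B3LYP-D3(BJ)/def2-SVP and the gas phase; each free energy is that of ideal gases at 1 atm and 298.15 K; a product that is one molecule has less free motion than the two reactants had, and only the free energy counts that loss of entropy.

For the reaction energy in electronic energy the calculation returns -71.4 kcal/mol for the cyanomethyl member and -67.0 kcal/mol for the 4-pyridyl member: a difference of 4.4 kcal/mol, and the cyanomethyl member lies lower.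

In free energy the cyanomethyl member shows a reaction energy of -53.8 kcal/mol, the 4-pyridyl member one of -49.9 kcal/mol; the two differ by 3.9 kcal/mol, with the cyanomethyl member the lower.

The difference, the 4-pyridyl member's reaction energy less the cyanomethyl member's, is itself a reaction energy: that of a formal exchange, the 4-pyridyl member's reaction run forwards and the cyanomethyl member's run backwards.

The step from electronic energy to free energy changes the reaction energy of the cyanomethyl member by +17.6 kcal/mol and that of the 4-pyridyl member by +17.1 kcal/mol; that takes the difference from +4.4 kcal/mol to +3.9 kcal/mol: a change of 0.5 kcal/mol.

In this class, where 79 pairs of 92 reactions are counted, the median shift of a reaction energy is 17.6 kcal/mol in size, the median change of a difference 0.7 kcal/mol; eight in ten differences change by 1.1 kcal/mol or less; ranking is possible in electronic energy for 55 pairs: in free energy the ranking comes out the same in 54, opposite in none, too close to call in 1; that count includes this pair.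

In the case of one more pair from this class, the difference in electronic energy serves as the estimate in free energy, to within 1.1 kcal/mol eight times out of ten; the ranking is kept in 54 of 55 ranked pairs; for a single reaction energy the median shift is 17.6 kcal/mol, two times the difference's 0.7 kcal/mol or more; the 1.1 kcal/mol reflects how the differences scatter, not how accurate the harmonic treatment is.

For this pair the rule is off by 0.5 kcal/mol, a miss within the 1.1 kcal/mol that covers eight pairs in ten; in electronic energy as in free energy, the lower reaction energy belongs to the cyanomethyl member.

How often such an estimate holds was counted on some computed cases of the class; for further cases it may hold less often.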